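I look at the drawing: `C/[C:9](C(=O)C(F)(F)F)=[S+:4]\[O-:6].C[C:8]#[C:7]CC#N>>C[C@:9]1(C(=O)C(F)(F)F)[S:4][O:6][C:8](C)=[C:7]1CC#N`. On the left, C9 carries a methyl group and a carbonyl group with a trifluoromethyl group on it. C9 is double-bonded to S4. S4 bears the positive formal charge, and O6, bonded to S4, bears the negative one. In the alkyne, C8 carries a methyl group, and C7 carries a methylene group with the cyano group on it. On the right, C9 is joined to C7 and O6 to C8, so a ring of five atoms closes: C9, S4, O6, C8, C7. Two bonds form, C9-C7 and O6-C8. C9-S4 drops to a single bond. C7-C8 is drawn triple on the left and double on the right.

The step drawn here, read from left to right, is a 1,3-dipolar cycloaddition of a sulfine (a thiocarbonyl oxide) to an alkyne. This sulfine has two forms, and this step starts from the one with the larger group on carbon across from the oxygen; its barrier and reaction energy count from that form alone.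

How high is the saddle point between these two ends? And how many numbers can I honestly call its barrier? I have one saddle point and several kinds of energy, and I take them in order. I fix my reading now: unless the sentence names something else, read every energy as electronic energy at ωB97M-V/def2-TZVP on geometries from B3LYP-D3(BJ)/def2-SVP in the gas phase and every barrier as measured from the separated molecules.

I begin with the bare electronic energy. The calculation gives a 24.4 kcal/mol barrier in electronic energy above the separated molecules at ωB97M-V/def2-TZVP//B3LYP-D3(BJ)/def2-SVP in the gas phase. That is my reference.

Now I add zero-point energy. Here I note a 25.5 kcal/mol barrier in electronic energy with zero-point energy above the separated molecules at ωB97M-V/def2-TZVP//B3LYP-D3(BJ)/def2-SVP in the gas phase. I keep the shift as well: at B3LYP-D3(BJ)/def2-SVP in the gas phase, electronic energy with zero-point energy in place of electronic energy raises the barrier, counted from the separated molecules, by 1.1 kcal/mol.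

Next I write down a 24.8 kcal/mol barrier in enthalpy above the separated molecules at ωB97M-V/def2-TZVP//B3LYP-D3(BJ)/def2-SVP in the gas phase. At B3LYP-D3(BJ)/def2-SVP in the gas phase, enthalpy in place of electronic energy moves the barrier, counted from the separated molecules, by 0.4 kcal/mol: the two values count as about the same.

Free energy comes now, with harmonic modes. Here the calculation lands on a 40.1 kcal/mol barrier in free energy (harmonic, 1 atm) above the separated molecules at ωB97M-V/def2-TZVP//B3LYP-D3(BJ)/def2-SVP in the gas phase. I keep this shift too: at B3LYP-D3(BJ)/def2-SVP in the gas phase, free energy (harmonic, 1 atm) in place of electronic energy raises the barrier, counted from the separated molecules, by 15.7 kcal/mol.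

I change the treatment of the low modes. That gives me a 40.2 kcal/mol barrier in free energy (low modes after Grimme, 1 atm) above the separated molecules at ωB97M-V/def2-TZVP//B3LYP-D3(BJ)/def2-SVP in the gas phase.

One choice remains, the standard state. The standard state of a free energy for dissolved molecules is the fixed concentration to which every species is referred, in place of a fixed gas pressure. With harmonic modes, I read a 38.2 kcal/mol barrier in free energy (harmonic, 1 M) above the separated molecules at ωB97M-V/def2-TZVP//B3LYP-D3(BJ)/def2-SVP in the gas phase. With the low modes after Grimme, I read a 38.3 kcal/mol barrier in free energy (low modes after Grimme, 1 M) above the separated molecules at ωB97M-V/def2-TZVP//B3LYP-D3(BJ)/def2-SVP in the gas phase.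

Where does the step lead? The step ends with a -47.8 kcal/mol reaction energy in electronic energy between the minima at the two ends of the path at ωB97M-V/def2-TZVP//B3LYP-D3(BJ)/def2-SVP in the gas phase. The same path shows a -51.9 kcal/mol reaction energy in electronic energy between the minima at the two ends of the path at B3LYP-D3(BJ)/def2-SVP in the gas phase.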